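In `CC(C)[C:5]#[N+:4][O-:9].CC[C:7]#[CH:6]>>CC[c:7]1[c:5](C(C)C)[n:4][o:9][cH:6]1` I have to make two bonds, C5-C7 and O9-C6. Nothing on the drawing breaks. C5 carries the isopropyl group and is joined to N4, which carries O9; N4 bears the formal plus charge and O9 the formal minus charge. C7 carries the ethyl group, and C6 is the alkyne carbon with the hydrogen. C5-N4 and C7-C6 are triple bonds as drawn, and both end up inside the new ring. C5, N4, O9, C6 and C7 make a five-membered ring in the product.

As drawn, from left to right, this step is a 1,3-dipolar cycloaddition of a nitrile oxide to an alkyne.

Two questions now. How high is the saddle point above the two molecules? And which number do I call the barrier, given that one saddle point can be quoted in several ways?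

I fix my reference: unless the sentence names something else, read every energy as electronic energy at ωB97M-V/def2-TZVP on geometries from B3LYP-D3(BJ)/def2-SVP in the gas phase and every barrier as measured from the separated molecules. For this saddle point the calculation finds a barrier of 16.3 kcal/mol in electronic energy above the separated molecules at ωB97M-V/def2-TZVP//B3LYP-D3(BJ)/def2-SVP in the gas phase. That is my starting number.

Now I go through the kinds of energy, one at a time. Zero-point energy comes next, and with it I have a barrier of 17.0 kcal/mol in electronic energy with zero-point energy above the separated molecules at ωB97M-V/def2-TZVP//B3LYP-D3(BJ)/def2-SVP in the gas phase. At B3LYP-D3(BJ)/def2-SVP in the gas phase, electronic energy with zero-point energy in place of electronic energy moves the barrier, counted from the separated molecules, by 0.7 kcal/mol: the two values count as about the same.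

Then enthalpy. The enthalpy of activation is the heat content of the saddle point minus the heat content of the separated molecules at the chosen temperature. The calculation has a barrier of 16.6 kcal/mol in enthalpy above the separated molecules at ωB97M-V/def2-TZVP//B3LYP-D3(BJ)/def2-SVP in the gas phase. At B3LYP-D3(BJ)/def2-SVP in the gas phase, enthalpy in place of electronic energy moves the barrier, counted from the separated molecules, by 0.3 kcal/mol: the two values count as about the same.

Free energy is the next kind, and I write down a barrier of 29.4 kcal/mol in free energy (harmonic, 1 atm) above the separated molecules at ωB97M-V/def2-TZVP//B3LYP-D3(BJ)/def2-SVP in the gas phase. At B3LYP-D3(BJ)/def2-SVP in the gas phase, free energy (harmonic, 1 atm) in place of electronic energy raises the barrier, counted from the separated molecules, by 13.1 kcal/mol.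

I treat the low modes separately and arrive at a barrier of 29.9 kcal/mol in free energy (low modes after Grimme, 1 atm) above the separated molecules at ωB97M-V/def2-TZVP//B3LYP-D3(BJ)/def2-SVP in the gas phase. At B3LYP-D3(BJ)/def2-SVP in the gas phase, free energy (low modes after Grimme, 1 atm) in place of electronic energy raises the barrier, counted from the separated molecules, by 13.6 kcal/mol.

The standard state is my last choice. With that switch I reach a barrier of 27.5 kcal/mol in free energy (harmonic, 1 M) above the separated molecules at ωB97M-V/def2-TZVP//B3LYP-D3(BJ)/def2-SVP in the gas phase. At B3LYP-D3(BJ)/def2-SVP in the gas phase, free energy (harmonic, 1 M) in place of electronic energy raises the barrier, counted from the separated molecules, by 11.2 kcal/mol.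

Both choices at once leave me with a barrier of 28.0 kcal/mol in free energy (low modes after Grimme, 1 M) above the separated molecules at ωB97M-V/def2-TZVP//B3LYP-D3(BJ)/def2-SVP in the gas phase. At B3LYP-D3(BJ)/def2-SVP in the gas phase, free energy (low modes after Grimme, 1 M) in place of electronic energy raises the barrier, counted from the separated molecules, by 11.7 kcal/mol.

That settles the kinds of energy. I go back to the bare electronic energy and keep the geometries. What does each method say about the same saddle point? Level after level on the same structures (the saddle point and the minima on both sides, from B3LYP-D3(BJ)/def2-SVP), the barrier in electronic energy above the separated molecules in the gas phase reads 11.8 kcal/mol at B3LYP-D3(BJ)/def2-SVP, 14.5 kcal/mol at B3LYP-D3(BJ)/def2-TZVP, 15.6 kcal/mol at M06-2X/6-31G(d), 14.3 kcal/mol at PBE0-D3(BJ)/def2-TZVP and 16.3 kcal/mol at ωB97M-V/def2-TZVP.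

I take the shifts one by one. For the first, from B3LYP-D3(BJ)/def2-SVP to B3LYP-D3(BJ)/def2-TZVP//B3LYP-D3(BJ)/def2-SVP the barrier, counted from the separated molecules, rises by 2.7 kcal/mol; both barriers are in electronic energy in the gas phase. For the second, from B3LYP-D3(BJ)/def2-SVP to M06-2X/6-31G(d)//B3LYP-D3(BJ)/def2-SVP the barrier, counted from the separated molecules, rises by 3.8 kcal/mol; both barriers are in electronic energy in the gas phase. For the third, from B3LYP-D3(BJ)/def2-SVP to PBE0-D3(BJ)/def2-TZVP//B3LYP-D3(BJ)/def2-SVP the barrier, counted from the separated molecules, rises by 2.5 kcal/mol; both barriers are in electronic energy in the gas phase.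

Where does the step lead? The step has a reaction energy that comes to -74.0 kcal/mol in electronic energy between the minima at the two ends of the path at B3LYP-D3(BJ)/def2-SVP in the gas phase. It also has a reaction energy that comes to -77.5 kcal/mol in electronic energy between the minima at the two ends of the path at ωB97M-V/def2-TZVP//B3LYP-D3(BJ)/def2-SVP in the gas phase.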